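`O=C[C:5]([CH:3]=[CH2:6])=[CH2:8].c1cc(C[CH:9]=[O:7])ccn1`

Notes to self on what "the barrier" means for this step. Start with the groups. C5 carries the formyl group and is bonded to C3 and C8. C6 and C8 are methylene ends. C9 is an aldehyde carbon bearing O7 and a methylene group that leads to a pyridine ring.

The step as drawn: `O=C[C:5]([CH:3]=[CH2:6])=[CH2:8].c1cc(C[CH:9]=[O:7])ccn1>>O=C[C:5]1=[CH:3][CH2:6][O:7][C@@H:9](Cc2ccncc2)[CH2:8]1`.

As drawn, from left to right, this step is a hetero-Diels-Alder reaction of a diene with a heterodienophile.

C8-C9 and C6-O7 are the new bonds, and C9-O7 drops to a single bond. C3-C6 and C8-C5 drop to single bonds, while C5-C3 rises to a double bond. The transition state is endo, and its reacting atoms form a ring of six.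

From the structures the forecaster reasoned that the formyl group on C5 would make the diene a poor nucleophilic partner for the carbonyl. The forecaster thought the aldehyde poorly activated by its alkyl substituent. With neither partner tuned to the other, the orbital interaction should be weak and reaching the transition state should cost both partners considerable distortion. For the overall energy, the forecaster argued that turning one carbon-carbon and one carbon-oxygen double bond into new single bonds would be favourable. It reasoned that the strong carbonyl double bond would make this less favourable than an all-carbon cycloaddition. It expected the conjugation kept by the formyl group in the product to recover some stability.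

Now to the energies. Unless something else is named, an energy here is an electronic energy at ωB97M-V/def2-TZVP on geometries from B3LYP-D3(BJ)/def2-SVP in the gas phase and a barrier is counted from the separated molecules. The calculation gives a barrier of 21.7 kcal/mol in electronic energy above the separated molecules at ωB97M-V/def2-TZVP//B3LYP-D3(BJ)/def2-SVP in the gas phase. As for the barrier, the blind forecast of 27.0 kcal/mol for the barrier in electronic energy above the separated molecules at ωB97M-V/def2-TZVP//B3LYP-D3(BJ)/def2-SVP in the gas phase turned out 5.3 kcal/mol too high.

Change the starting point and the same saddle point shows a barrier of 26.9 kcal/mol in electronic energy above the complex of the two partners at ωB97M-V/def2-TZVP//B3LYP-D3(BJ)/def2-SVP in the gas phase. How far apart do the two zeros lie? Counted from the complex of the two partners the barrier in electronic energy at B3LYP-D3(BJ)/def2-SVP in the gas phase is 6.8 kcal/mol higher than counted from the separated molecules. Keep basis-set superposition in mind: with a double-zeta basis, partners that sit close use each other's basis functions, so the complex and the saddle point both come out a few kcal/mol too low relative to the separated molecules.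

Now keep the geometries and swap the level. Side by side, the barrier in electronic energy above the separated molecules in the gas phase, always with the saddle point and the minima on both sides as optimised at B3LYP-D3(BJ)/def2-SVP, comes to 14.8 kcal/mol at B3LYP-D3(BJ)/def2-SVP, 26.0 kcal/mol at B3LYP/6-31G(d), 19.1 kcal/mol at B3LYP-D3(BJ)/def2-TZVP, 13.2 kcal/mol at PBE0-D3(BJ)/def2-SVP and 21.7 kcal/mol at ωB97M-V/def2-TZVP. Then the shifts, one level at a time. First, with B3LYP-D3(BJ)/def2-SVP as the reference, B3LYP/6-31G(d)//B3LYP-D3(BJ)/def2-SVP gives a barrier, counted from the separated molecules, that is 11.2 kcal/mol higher, in electronic energy in the gas phase. Next, with B3LYP-D3(BJ)/def2-SVP as the reference, B3LYP-D3(BJ)/def2-TZVP//B3LYP-D3(BJ)/def2-SVP gives a barrier, counted from the separated molecules, that is 4.3 kcal/mol higher, in electronic energy in the gas phase. And for the remaining one, with B3LYP-D3(BJ)/def2-SVP as the reference, PBE0-D3(BJ)/def2-SVP//B3LYP-D3(BJ)/def2-SVP gives a barrier, counted from the separated molecules, that is 1.6 kcal/mol lower, in electronic energy in the gas phase.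

The final variation is a continuum in place of the gas phase. At B3LYP-D3(BJ)/def2-SVP, in electronic energy, a conductor-like polarizable continuum model of acetonitrile in place of the gas phase raises the barrier, counted from the separated molecules, by 3.2 kcal/mol, while at B3LYP-D3(BJ)/def2-SVP, in electronic energy, the SMD (solvation model based on density) continuum model of acetonitrile in place of the gas phase raises the barrier, counted from the separated molecules, by 2.6 kcal/mol. At B3LYP-D3(BJ)/def2-SVP, in electronic energy, a conductor-like polarizable continuum model of toluene in place of the gas phase raises the barrier, counted from the separated molecules, by 1.6 kcal/mol, while at B3LYP-D3(BJ)/def2-SVP, in electronic energy, the SMD (solvation model based on density) continuum model of toluene in place of the gas phase raises the barrier, counted from the separated molecules, by 1.4 kcal/mol.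

Then where the step leads. The step has a reaction energy that comes to -25.4 kcal/mol in electronic energy between the minima at the two ends of the path at ωB97M-V/def2-TZVP//B3LYP-D3(BJ)/def2-SVP in the gas phase. It also has a reaction energy that comes to -24.3 kcal/mol in electronic energy between the minima at the two ends of the path at B3LYP-D3(BJ)/def2-SVP in the gas phase. The calculation adds a reaction energy that comes to -31.8 kcal/mol in electronic energy between the separate, relaxed molecules of the two sides at ωB97M-V/def2-TZVP//B3LYP-D3(BJ)/def2-SVP in the gas phase. The blind forecast of -22.0 kcal/mol for the reaction energy in electronic energy between the separate, relaxed molecules of the two sides at ωB97M-V/def2-TZVP//B3LYP-D3(BJ)/def2-SVP in the gas phase turned out 9.8 kcal/mol too high.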